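The structures as drawn already say where the reacting atoms stand. In `[cH:7]1[cH:1][cH:6][n:5][n:10][cH:8]1` the ring carbon C6 is bonded to N5 and the ring carbon C8 to N10, while C7 and C1 complete the ring between them. In `O=C(C(F)(F)F)[CH:4]=[CH2:3]` the carbonyl group with its trifluoromethyl group sits on C4, and C3 is a bare methylene end. The step as a whole is `[cH:7]1[cH:1][cH:6][n:5][n:10][cH:8]1.O=C(C(F)(F)F)[CH:4]=[CH2:3]>>O=C(C(F)(F)F)[C@H:4]1[C@H:8]2[CH:7]=[CH:1][C@H:6]([N:5]=[N:10]2)[CH2:3]1`. The step drawn here, read from left to right, is a Diels-Alder reaction of an azine with an alkene. C6-C3 and C8-C4 are the two new bonds, C3-C4 drops to a single bond, N5-N10 rises to a double bond and so does C7-C1.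

From these structures alone, one would expect a demanding step. The forecaster reasoned that both partners were poor in electrons, and it expected their frontier orbitals to match badly. It also expected the ring to give up the special stabilisation of its ring as its carbons pyramidalized. The forecaster concluded that the barrier should stand above that of a simple diene meeting an activated alkene. It reasoned that the trifluoroacetyl group made C3 the more electrophilic site, and that C6 would donate into it. The forecaster expected C6-C3 to run ahead of C8-C4 for that reason. It judged that a zwitterion or diradical would be poorly stabilized, and it expected a single barrier with no intermediate. The same loss of ring stabilisation should place the transition state near the middle of the path.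

Barriers are counted from the complex of the two partners; unless something else is named they are given in electronic energy, in the gas phase, at B3LYP-D3(BJ)/def2-SVP. The bond orders are of Wiberg's kind, in the IAO basis.

The two bonds to watch are C6-C3 and C8-C4. At 2% of the stretch of the path in which the bonds change the electronic energy at B3LYP-D3(BJ)/def2-SVP in the gas phase is 8.4 kcal/mol above the complex of the two partners, with C6-C3 at 2.52 Å (bond order 0.08), C8-C4 at 2.74 Å (0.04).

Where on this stretch does the transition state lie? The transition state comes at 50% of the stretch of the path in which the bonds change. The blind forecast that the transition state would be central holds: judged by how far the bond changes have come at the transition state, 44% on average (under 40% early, over 60% late), the transition state is central; the per cent of the stretch says where it lies on the way, which is another measure.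

How high is that saddle point? The calculation gives a barrier in electronic energy above the complex of the two partners at ωB97M-V/def2-TZVP//B3LYP-D3(BJ)/def2-SVP in the gas phase that comes to 26.1 kcal/mol. The path's own profile has a barrier in electronic energy above the complex of the two partners at B3LYP-D3(BJ)/def2-SVP in the gas phase that comes to 24.4 kcal/mol. The blind forecast of 31.0 kcal/mol for the barrier in electronic energy above the complex of the two partners at B3LYP-D3(BJ)/def2-SVP in the gas phase was 6.6 kcal/mol too high.

Do C6-C3 and C8-C4 change together or one after the other? The blind forecast that C6-C3 would change before C8-C4 along the path holds: along the path C6-C3 changes before C8-C4. C6-C3 is half changed at 47% of the stretch of the path in which the bonds change, and C8-C4 is half changed at 64% of that stretch.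

Concerning the profile as a whole, the blind forecast that the path would run in one stage holds: the path runs in one stage.

Then look again at C6-C3 and C8-C4: at 97% of the stretch of the path in which the bonds change the electronic energy at B3LYP-D3(BJ)/def2-SVP in the gas phase is 4.8 kcal/mol above the complex of the two partners, with C6-C3 at 1.57 Å (bond order 0.93), C8-C4 at 1.74 Å (0.83). The point at 97% of that stretch is not the path's end: its energy stands 5.5 kcal/mol above the minimum at the product end of the path. The step has a reaction energy in electronic energy between the minima at the two ends of the path at B3LYP-D3(BJ)/def2-SVP in the gas phase that comes to -0.7 kcal/mol. For steps of this kind the more reliable ωB97M-V/def2-TZVP puts the reaction energy about 6 kcal/mol lower than B3LYP-D3(BJ)/def2-SVP does, which would make it about -7 kcal/mol for this step.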